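Which bonds have to change in `COC(=O)[C:1]([C:5](C(F)F)=[CH2:7])=[N+:8]=[N-:3]>>COC(=O)[C:1]1=[C:5](C(F)F)[CH2:7][N:3]=[N:8]1`? Read the left side atom by atom. C1 carries the ester group and the diazo nitrogens, N8 and then N3 at the end of the chain. C5 carries the difluoromethyl group, and C7 is the methylene end. C7 is joined to C5, C5 to C1, C1 to N8 and N8 to N3, so a ring closes once N3 bonds to C7. C7-N3 is the new bond. C5-C1 rises to a double bond, and C7-C5 and C1-N8 each drop to a single bond. N8-N3 is drawn as a double bond on both sides. Count the ring of the product and you get five atoms.

The step drawn here, read from left to right, is a 1,5-electrocyclisation of a vinyldiazo compound to a 3H-pyrazole.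

The saddle point and the minima on both sides were optimised at B3LYP-D3(BJ)/def2-SVP, and every other level you meet today is a single point on those geometries. So what is open? How high is the barrier for this step? How far does that number differ from one level to another? And how does the reaction energy read at each level? The level is B3LYP-D3(BJ)/def2-SVP in the gas phase and the energies are given in electronic energy, unless something else is named; a barrier is counted from the reactant at its lowest located minimum.

Start with the shifts. Three levels keep the basis set of the geometry's own level. What does the first of them do to the barrier? Set against B3LYP-D3(BJ)/def2-SVP, B3LYP/def2-SVP//B3LYP-D3(BJ)/def2-SVP moves the barrier, counted from the reactant at its lowest located minimum, by 0.1 kcal/mol, which counts as about the same, both in electronic energy in the gas phase. Now the second of the three. Set against B3LYP-D3(BJ)/def2-SVP, PBE0-D3(BJ)/def2-SVP//B3LYP-D3(BJ)/def2-SVP moves the barrier, counted from the reactant at its lowest located minimum, by 0.1 kcal/mol, which counts as about the same, both in electronic energy in the gas phase. And the third? Set against B3LYP-D3(BJ)/def2-SVP, ωB97X-D/def2-SVP//B3LYP-D3(BJ)/def2-SVP raises the barrier, counted from the reactant at its lowest located minimum, by 1.6 kcal/mol, both in electronic energy in the gas phase.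

Two levels remain, each with another basis set. The first of these keeps the functional of the geometry's own level. Set against B3LYP-D3(BJ)/def2-SVP, B3LYP-D3(BJ)/6-31G(d)//B3LYP-D3(BJ)/def2-SVP lowers the barrier, counted from the reactant at its lowest located minimum, by 1.8 kcal/mol, both in electronic energy in the gas phase. The last one changes functional and basis set at once. Set against B3LYP-D3(BJ)/def2-SVP, M06-2X/6-311+G(d,p)//B3LYP-D3(BJ)/def2-SVP raises the barrier, counted from the reactant at its lowest located minimum, by 3.9 kcal/mol, both in electronic energy in the gas phase.

Now you can write down the barriers themselves, in the same order. Your reference is a barrier in electronic energy above the reactant at its lowest located minimum at B3LYP-D3(BJ)/def2-SVP in the gas phase that comes to 30.2 kcal/mol. Beside it you place a barrier in electronic energy above the reactant at its lowest located minimum at B3LYP/def2-SVP//B3LYP-D3(BJ)/def2-SVP in the gas phase that comes to 30.3 kcal/mol. Next comes a barrier in electronic energy above the reactant at its lowest located minimum at PBE0-D3(BJ)/def2-SVP//B3LYP-D3(BJ)/def2-SVP in the gas phase that comes to 30.1 kcal/mol. Then you write a barrier in electronic energy above the reactant at its lowest located minimum at ωB97X-D/def2-SVP//B3LYP-D3(BJ)/def2-SVP in the gas phase that comes to 31.8 kcal/mol. The list continues with a barrier in electronic energy above the reactant at its lowest located minimum at B3LYP-D3(BJ)/6-31G(d)//B3LYP-D3(BJ)/def2-SVP in the gas phase that comes to 28.4 kcal/mol. It closes with a barrier in electronic energy above the reactant at its lowest located minimum at M06-2X/6-311+G(d,p)//B3LYP-D3(BJ)/def2-SVP in the gas phase that comes to 34.1 kcal/mol.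

What about the two ends of the step? Take the reaction energies in the same order. Your reference this time is a reaction energy in electronic energy between the separate, relaxed molecules of the two sides at B3LYP-D3(BJ)/def2-SVP in the gas phase that comes to -0.6 kcal/mol. Beside it goes a reaction energy in electronic energy between the separate, relaxed molecules of the two sides at B3LYP/def2-SVP//B3LYP-D3(BJ)/def2-SVP in the gas phase that comes to -1.1 kcal/mol. Next you have a reaction energy in electronic energy between the separate, relaxed molecules of the two sides at PBE0-D3(BJ)/def2-SVP//B3LYP-D3(BJ)/def2-SVP in the gas phase that comes to -5.1 kcal/mol. Then comes a reaction energy in electronic energy between the separate, relaxed molecules of the two sides at ωB97X-D/def2-SVP//B3LYP-D3(BJ)/def2-SVP in the gas phase that comes to -6.4 kcal/mol. The list continues with a reaction energy in electronic energy between the separate, relaxed molecules of the two sides at B3LYP-D3(BJ)/6-31G(d)//B3LYP-D3(BJ)/def2-SVP in the gas phase that comes to -4.0 kcal/mol. It closes with a reaction energy in electronic energy between the separate, relaxed molecules of the two sides at M06-2X/6-311+G(d,p)//B3LYP-D3(BJ)/def2-SVP in the gas phase that comes to -3.7 kcal/mol.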